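`CC[CH:4](CC)[CH2:9][Se@:8](C)=[O:5]`

C4 carries two ethyl groups and the hydrogen H4, and it is bonded to the methylene carbon C9. C9 is bonded to Se8, and Se8 bears a methyl group and the oxygen O5. The reaction as drawn is `CC[CH:4](CC)[CH2:9][Se@:8](C)=[O:5]>>CC[C:4](CC)=[CH2:9].C[Se:8][OH:5]`. The step drawn here, read from left to right, is a selenoxide syn elimination. The H4-O5 bond forms, the H4-C4 bond breaks and the C9-Se8 bond breaks. The C4-C9 bond rises to a double bond, and the Se8-O5 bond drops to a single bond.

From these structures the forecaster reasoned that the two ethyl groups on C4 would support the new double bond. It also expected a cost: H4 would have to rotate syn to the selenium-oxygen bond, and the ethyl groups would stand in the way of O5. The forecaster judged that these effects would roughly cancel. For the reaction energy, the forecaster reasoned that the new H4-O5 bond and a new carbon-carbon pi bond would outweigh the H4-C4 bond, a weak C9-Se8 bond and a weak selenium-oxygen pi interaction. The disubstituted alkene should help, and the forecaster expected a step that runs downhill in electronic energy.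

The height of one saddle point can be quoted in several ways. Unless something else is named, barriers are counted from the reactant at its lowest located minimum and given in electronic energy, in the gas phase, at ωB97M-V/def2-TZVP//B3LYP-D3(BJ)/def2-SVP. The calculation gives a barrier of 27.4 kcal/mol in electronic energy above the reactant at its lowest located minimum at ωB97M-V/def2-TZVP//B3LYP-D3(BJ)/def2-SVP in the gas phase. The blind forecast of 19.0 kcal/mol for the barrier in electronic energy above the reactant at its lowest located minimum at ωB97M-V/def2-TZVP//B3LYP-D3(BJ)/def2-SVP in the gas phase came out 8.4 kcal/mol too low.

The next kind of energy brings a barrier of 23.8 kcal/mol in electronic energy with zero-point energy above the reactant at its lowest located minimum at ωB97M-V/def2-TZVP//B3LYP-D3(BJ)/def2-SVP in the gas phase. The enthalpy of activation is the difference in enthalpy between the saddle point and the reactant, with zero-point energy, thermal energy and the pressure-volume term added to the electronic energy at each point. On this footing the saddle point stands at a barrier of 23.7 kcal/mol in enthalpy above the reactant at its lowest located minimum at ωB97M-V/def2-TZVP//B3LYP-D3(BJ)/def2-SVP in the gas phase. Passing to free energy gives a barrier of 23.8 kcal/mol in free energy (harmonic, 1 M) above the reactant at its lowest located minimum at ωB97M-V/def2-TZVP//B3LYP-D3(BJ)/def2-SVP in the gas phase. The treatment of the low modes then brings a barrier of 23.7 kcal/mol in free energy (low modes after Grimme, 1 M) above the reactant at its lowest located minimum at ωB97M-V/def2-TZVP//B3LYP-D3(BJ)/def2-SVP in the gas phase.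

The structures can also be held fixed while the method changes. Here, one set of structures, the saddle point and the minima on both sides as optimised at B3LYP-D3(BJ)/def2-SVP, gives a barrier in electronic energy above the reactant at its lowest located minimum in the gas phase of 18.9 kcal/mol at B3LYP-D3(BJ)/def2-SVP, 22.0 kcal/mol at B3LYP-D3(BJ)/def2-TZVP, 25.1 kcal/mol at M06-2X/6-31G(d), 27.8 kcal/mol at ωB97X-D/def2-TZVP and 27.4 kcal/mol at ωB97M-V/def2-TZVP.

The last variation is the medium. In the first solvent, at B3LYP-D3(BJ)/def2-SVP, in electronic energy, the SMD (solvation model based on density) continuum model of toluene in place of the gas phase raises the barrier, counted from the reactant at its lowest located minimum, by 1.6 kcal/mol. In the other solvent, at B3LYP-D3(BJ)/def2-SVP, in electronic energy, the SMD (solvation model based on density) continuum model of acetonitrile in place of the gas phase raises the barrier, counted from the reactant at its lowest located minimum, by 3.2 kcal/mol.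

Where the step leads is the last question. The path ends with a reaction energy that comes to -7.6 kcal/mol in electronic energy between the minima at the two ends of the path at ωB97M-V/def2-TZVP//B3LYP-D3(BJ)/def2-SVP in the gas phase. The separated products give a reaction energy that comes to 0.2 kcal/mol in electronic energy between the separate, relaxed molecules of the two sides at ωB97M-V/def2-TZVP//B3LYP-D3(BJ)/def2-SVP in the gas phase. The blind forecast of -10.0 kcal/mol for the reaction energy in electronic energy between the separate, relaxed molecules of the two sides at ωB97M-V/def2-TZVP//B3LYP-D3(BJ)/def2-SVP in the gas phase came out 10.2 kcal/mol too low.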